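In `FC(F)[C:4]#[N+:6][S-:9].C[C:1](c1ncco1)=[O:3]>>C[C@@:1]1(c2ncco2)[S:9][N:6]=[C:4](C(F)F)[O:3]1`, do C4-O3 and S9-C1 have to be made, and which bonds give way?

The step drawn here, read from left to right, is a 1,3-dipolar cycloaddition of a nitrile sulfide to a carbonyl group.

Yes, C4-O3 and S9-C1 are the two bonds that form. The bonds that give way are multiple bonds, and each keeps a bond between its two atoms. C4-N6 is drawn triple on the left and double on the right, and O3-C1 drops to a single bond. On the left, the nitrile sulfide is a chain of C4, N6 and S9, with a positive formal charge on N6 and a negative one on S9. C4 carries a difluoromethyl group. Its partner is a ketone: C1 carries the oxygen O3, a methyl group and an oxazole ring, joined through the ring carbon that lies between the ring's nitrogen and oxygen. On the right stands one molecule, with a new five-membered ring running C1, S9, N6, C4, O3 and back to C1. It is drawn with no formal charges. C1 is a stereocentre in this product, with O3, S9, the methyl group and the oxazole ring as its four substituents, and one enantiomer is drawn.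

One set of geometries, optimised at B3LYP-D3(BJ)/def2-SVP, serves both levels; reaction energies are differences between the separate, relaxed molecules of the two sides; the energies are electronic, in the gas phase.

This step's reaction energy reads -34.4 kcal/mol at B3LYP-D3(BJ)/def2-SVP and -31.1 kcal/mol at B3LYP-D3(BJ)/def2-TZVP; that is a shift of +3.3 kcal/mol.

In this class, with 63 steps counted, the median shift is +2.9 kcal/mol and eight of ten fall between +2.2 kcal/mol and +3.5 kcal/mol; this step, one of those counted, lies inside that span.

Given a further step of the class, the reaction energy at B3LYP-D3(BJ)/def2-TZVP is estimated as the one at B3LYP-D3(BJ)/def2-SVP plus 2.9 kcal/mol, allowing 0.7 kcal/mol (how far the span above reaches from its median); what the margin covers is the shift's spread among the counted steps, not the error of either level.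

For this step the rule yields -34.4 kcal/mol plus 2.9 kcal/mol, that is -31.5 kcal/mol; at B3LYP-D3(BJ)/def2-TZVP the calculation gives -31.1 kcal/mol; 0.4 kcal/mol apart, inside the margin. B3LYP-D3(BJ)/def2-TZVP puts this step's reaction energy too high: on the same geometries ωB97M-V/def2-TZVP gives -43.3 kcal/mol.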